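A: Here is the reaction as drawn: `C[C:1]1=[CH:3][CH2:6][C:9](c2ccc(F)cc2)=[CH:4][CH2:7]1>>C[c:1]1[cH:3][cH:6][c:9](-c2ccc(F)cc2)[cH:4][cH:7]1.[H][H]`. A methyl group sits on C1 and a fluorophenyl group on C9, and each of these carbons belongs to a ring double bond, C1 with C3 and C9 with C4.

B: And the hydrogens that leave?

A: H6 sits on C6 and H7 sits on C7. Both carbons are methylene carbons of the six-membered ring, and each carries a second hydrogen that stays on it in the product.

B: How do those two carbons stand to the substituted ones?

A: C6 is joined to C3 and C9, so it is a neighbour of the carbon with the fluorophenyl group. C7 is joined to C1 and C4, so it is a neighbour of the carbon with the methyl group.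

B: And to each other?

A: C6 and C7 stand opposite each other in the ring. Two paths of ring atoms link them, one through C3 and C1, the other through C9 and C4.

B: What has to happen at these atoms?

A: H6-C6 and C7-H7 break and H6-H7 forms, so the ring gives off one molecule of dihydrogen.

B: And the ring bonds?

A: C6-C3, C6-C9, C1-C7 and C7-C4 are single as drawn in the reactant and gain double-bond character. C3-C1 and C4-C9 are double as drawn and become bonds of the new benzene ring.

B: Where do the substituents end up?

A: The methyl group stays on C1 and the fluorophenyl group stays on C9. The product `C[c:1]1[cH:3][cH:6][c:9](-c2ccc(F)cc2)[cH:4][cH:7]1` has two benzene rings joined through C9, and C1 stands opposite C9 on the new ring.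

B: So a ring with two double bonds becomes a benzene ring and dihydrogen in one step. What does that step cost?

A: Energies are electronic, at B3LYP-D3(BJ)/def2-SVP; the barrier is counted from the minimum at the reactant end of the path; each number in a solvent rests on single points at the gas-phase geometries and is set against the gas phase; 0.5 kcal/mol or less counts as about the same.

B: The calculation gives this step a barrier of 46.5 kcal/mol in the gas phase.

A: Acetonitrile lowers the barrier by 0.4 kcal/mol in the conductor-like model and lowers it by 0.1 kcal/mol in SMD: both count as about the same as in the gas phase.

B: Toluene lowers the barrier by 0.2 kcal/mol in the conductor-like model and raises it by 0.1 kcal/mol in SMD: both count as about the same as in the gas phase.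

A: Between the two solvents in the conductor-like model the barrier differs by 0.2 kcal/mol, which counts as about the same.

B: By charge is meant the IAO charge.

A: The named atoms are the ring carbons C1, C3, C4, C6, C7 and C9 with H6 and H7: at them H6-C6 and C7-H7 break, H6-H7 forms, and the six ring bonds change their order.

B: The named atoms bear 0.37 e less charge, whatever its sign, at the transition state than at the reactant end of the path.

A: In every 100 steps computed alike whose named atoms bear over 0.10 e less charge, signs aside, at the transition state, acetonitrile in the conductor-like model lowers the barrier in 31, raises it in 34 and leaves it about the same in 35: this step belongs to the 35 with about the same barrier; in SMD acetonitrile leaves this step's barrier about the same.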